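Both as drawn, to keep next to each other: `[n:7]1[c:6]([OH:14])[n:9][nH:3][cH:11]1>>[N:7](=[C:6]=[N:9][OH:14])[CH:11]=[NH:3]` and then `C[C:1](C[CH2:4]O)=[O:2]>>C[C:1]1([OH:2])C[CH:4]1O`.

The first reaction starts from `[n:7]1[c:6]([OH:14])[n:9][nH:3][cH:11]1`. It is a five-membered ring of three nitrogens and two carbons, a triazole. Going round it, the atoms are N7, C6, N9, N3 and C11, with C11 joined back to N7. C6 bears the hydroxyl group through O14. N3 bears a hydrogen, C11 bears a hydrogen, and N7 and N9 bear none. That makes three bonds to hydrogen in the whole molecule: one on oxygen, one on nitrogen, one on carbon.

What changes: two bonds break and one forms. N9-N3 breaks; it is the nitrogen-nitrogen bond of the ring, and with it gone the ring is open. O14-C6 breaks and O14-N9 forms: the hydroxyl group leaves the ring carbon and lands on the neighbouring nitrogen, its own hydrogen still attached. The product is `[N:7](=[C:6]=[N:9][OH:14])[CH:11]=[NH:3]`, an open chain. Read from the N3 end: N3, still with its hydrogen, is drawn double-bonded to C11; C11 is single-bonded to N7; N7 is double-bonded to C6; C6 is double-bonded to N9; N9 carries O14 and its hydrogen. C6 is the centre atom of two cumulated double bonds, a carbodiimide unit, with an imine group on one side and the nitrogen-oxygen bond on the other. New at the end: the nitrogen-oxygen bond and the cumulated unit. Gone: the ring, the nitrogen-nitrogen bond and the carbon-oxygen bond. All three hydrogens stay on the atoms that held them at the start.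

Each barrier is counted from the minimum at the reactant end of the path; all stand at ωB97M-V/def2-TZVP on geometries from B3LYP-D3(BJ)/def2-SVP in the gas phase. Temperature 298.15 K; zero-point and thermal terms from a frequency calculation at B3LYP-D3(BJ)/def2-SVP. The first reaction's barrier in kcal/mol: electronic energy 99.5; with zero-point energy 95.8; enthalpy 96.4; free energy (harmonic, 1 atm) 95.0; free energy (low modes after Grimme, 1 M) 95.0.

The second reaction starts from `C[C:1](C[CH2:4]O)=[O:2]`. It is an open chain of four carbons: a methyl group, the carbonyl carbon C1 with its oxygen O2, an unlabelled methylene group, and C4, which bears a hydroxyl group and two hydrogens, H4 being one of them. In words, a methyl ketone with a primary alcohol two carbons along. Bonds to hydrogen: three in the methyl group, two on the methylene group, two on C4, one on the hydroxyl oxygen, eight altogether.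

Here two bonds form and one breaks. C4-H4 breaks and O2-H4 forms: the hydrogen crosses from the alcohol carbon to the carbonyl oxygen. C4-C1 forms, and C1, the methylene carbon and C4 are then a three-membered ring. C1-O2 drops to a single bond, and the carbonyl oxygen ends as the oxygen of a hydroxyl group. At the saddle point the reacting atoms C1, O2, H4 and C4 form a ring of four atoms. The product is `C[C:1]1([OH:2])C[CH:4]1O`, a cyclopropane with hydroxyl groups on two neighbouring ring carbons; C1 also keeps its methyl group. New at the end: the ring and a second hydroxyl group. Gone: the carbonyl group and one carbon-hydrogen bond.

The barrier of the second reaction, kind by kind, in kcal/mol: 96.6 (electronic energy), 92.9 (with zero-point energy), 92.6 (enthalpy), 93.7 (free energy, harmonic, 1 atm), 93.5 (free energy, low modes after Grimme, 1 M). Moving the standard state from 1 atm to 1 M leaves both free-energy barriers as they are: in each reaction one species goes in and one saddle point comes out. Apart from the standard state, the last step moves the first reaction's barrier by about 0.0 and the second's by about -0.3 kcal/mol: the low modes' treatment after Grimme.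

Side by side, off the drawings. The first reaction opens a ring, the second reaction closes one. The first has a five-membered ring at the start and a chain at the end; the second has a chain at the start and a three-membered ring at the end. What migrates in the first is a whole hydroxyl group, passed between neighbouring atoms; in the second it is a single hydrogen. The first ends with a run of double bonds along the chain; the second gives up its one double bond. The skeleton of the first is nitrogen and carbon, that of the second is carbon throughout. Each makes or breaks three bonds outright. On what moves, in the second reaction a hydrogen is among the atoms whose bonds form or break, in the first reaction none is; both start from one molecule and end as one.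

For ring opening set beside ring closing, the first reaction's barrier is the higher in both: by 2.9 kcal/mol in electronic energy and by 1.5 kcal/mol in free energy (low modes after Grimme, 1 M), a gap narrower by 1.4 kcal/mol. The triazole opening keeps its three hydrogens where they are, and among the 5,257 reactions from one molecule with no hydrogen among the atoms whose bonds form or break the zero-point step has a median of -1.9 and its first and last tenth at -3.3 and -0.8 kcal/mol: the first reaction's, -3.7 kcal/mol, lies below the first. With H4 going from C4 to O2, the second reaction's zero-point step, -3.7 kcal/mol, lies between the first and the last tenth of the 345 reactions from one molecule, where a hydrogen goes from carbon to oxygen: median -4.1, first and last tenth -5.2 and -2.9 kcal/mol. Across the pair, zero-point energy shifts the first reaction's barrier by -3.7 and the second's by -3.7 kcal/mol: the two steps are about the same. Counting bonds to hydrogen off the drawings gives three in the hydroxytriazole and eight in the hydroxyketone; the first reaction has three modes above 2,500 cm-1 in the reactant and three at the saddle point; the second has eight and seven; in both the first count equals the number of bonds to hydrogen atoms. With C4-H4 the bond to hydrogen that breaks, of the two zero-point steps the modes above 2,500 cm-1 give -0.7 in the first reaction and -4.2 kcal/mol in the second, 3.5 kcal/mol apart, the lower in the second reaction; all other modes together give -3.0 in the first and +0.5 kcal/mol in the second. Among pairs built like the present one, in 79 of 100 pairs of this kind the zero-point step is the lower where a hydrogen is among the atoms whose bonds form or break; in this pair the two steps are about the same.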